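How large is the barrier of this step in each of two kinds of calculation, where does the difference stand among the steps of its class, and what allowance does a next step of that class call for? The step as drawn is `C[C:1](O[C:3](C)(C)[CH:8]=O)=[O:4]>>C[C@@:1]1([O:4][CH:8]=O)O[C:3]1(C)C`: C1 is the carbonyl carbon of an acetate ester, bearing a methyl group and the carbonyl oxygen O4, and the ester oxygen links it to C3. C3 bears two methyl groups, and next to it stands C8, the carbon of an aldehyde group. A class here gathers steps in which the same bonds change; in this step a carbon-carbon bond forms, a carbon-oxygen bond forms, a carbon-carbon bond breaks and a carbon-oxygen double bond becomes a single bond; its fellow members are steps that start from one molecule, from two public data sets, recomputed here. In the steps of one class the same bonds change and the same ones share an atom; the members have at most 10 non-hydrogen atoms. The aldehyde carbon is handed from C3 to O4: C3-C8 breaks and C8-O4 forms. C3 then binds to the acetate carbon: C3-C1 forms, and C1-O4 drops to a single bond. At the saddle point the reacting atoms C1, C3, C8 and O4 form a ring of four atoms. The product `C[C:3]1(C)O[C@@:1]1(C)[O:4][CH:8]=O` has a new three-membered ring of C1, C3 and the former ester oxygen. C1 now bears a methyl group and O4, and is drawn as a stereocentre; O4 carries C8 as the carbon of a formate ester. Counted from the minimum at the reactant end of the path: electronic energies, gas phase, geometries from B3LYP-D3(BJ)/def2-SVP throughout. The barrier of this step: 83.1 kcal/mol at B3LYP/def2-SVP; 82.2 kcal/mol at B3LYP-D3(BJ)/def2-SVP; the move, -0.9 kcal/mol. Its class, 119 steps computed alike, has a median of -0.1 kcal/mol for that change, with eight of ten from -1.0 kcal/mol to +0.4 kcal/mol: this step lies inside that span. The class's median move is small, -0.1 kcal/mol, so it is the allowance that counts; the barrier at B3LYP-D3(BJ)/def2-SVP of a next step computed alike is estimated by its barrier at B3LYP/def2-SVP with the class's median added, give or take 0.9 kcal/mol: it held in eight of ten or more of these steps. This step's own two misses: 0.9 kcal/mol with nothing added, 0.8 kcal/mol with the median added (83.0 kcal/mol against 82.2 kcal/mol); the second is within the allowance. This step is itself among the 119 steps counted.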